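Structures first: `C/[N:1]=[C:9](\c1ccc(-c2ccccc2F)cc1)[N:7]=[N+:5]=[N-:3]>>C[n:1]1[c:9](-c2ccc(-c3ccccc3F)cc2)[n:7][n:5][n:3]1`. N1 carries a methyl group and is drawn double-bonded to C9. C9 carries an aryl group, a phenyl ring that bears a second phenyl ring with one fluorine on it. C9 also carries the azide chain, N7 then N5 then N3, with the plus charge on N5 and the minus charge on N3.

Now the two ends. N1 and N3 are the atoms that have to meet. N1-N3 is the new bond. The product as drawn has a five-membered ring with four nitrogens and one carbon. The methyl group stays on N1 and the aryl group stays on C9. One bond forms and none breaks. C9-N7, N1-C9 and N5-N3 remain bonds between the same atoms.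

As drawn, from left to right, this step is an azide-tetrazole ring closure.

I have my questions. How high is the saddle point between these two structures? What does the whole step give in energy? How far do those two numbers differ from level to level?

I fix the geometries next. The saddle point and the minima on both sides were optimised at B3LYP-D3(BJ)/def2-SVP. Every other level I take up is a single point on those geometries.

I need an energy now, and what follows is electronic energy at B3LYP-D3(BJ)/def2-SVP in the gas phase wherever nothing else is named, with each barrier counted from the reactant at its lowest located minimum. The calculation finds a barrier in electronic energy above the reactant at its lowest located minimum at B3LYP-D3(BJ)/def2-SVP in the gas phase that comes to 13.0 kcal/mol. For the whole step I note a -18.3 kcal/mol reaction energy in electronic energy between the separate, relaxed molecules of the two sides at B3LYP-D3(BJ)/def2-SVP in the gas phase.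

Basis set next: the saddle point now stands at a barrier in electronic energy above the reactant at its lowest located minimum at B3LYP-D3(BJ)/def2-TZVP//B3LYP-D3(BJ)/def2-SVP in the gas phase that comes to 13.7 kcal/mol. The step as a whole comes out with a -16.8 kcal/mol reaction energy in electronic energy between the separate, relaxed molecules of the two sides at B3LYP-D3(BJ)/def2-TZVP//B3LYP-D3(BJ)/def2-SVP in the gas phase. Set against B3LYP-D3(BJ)/def2-SVP, B3LYP-D3(BJ)/def2-TZVP//B3LYP-D3(BJ)/def2-SVP moves the barrier, counted from the reactant at its lowest located minimum, by 0.7 kcal/mol, which counts as about the same, both in electronic energy in the gas phase.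

Then another name: here the step has a barrier in electronic energy above the reactant at its lowest located minimum at PBE0-D3(BJ)/def2-SVP//B3LYP-D3(BJ)/def2-SVP in the gas phase that comes to 13.4 kcal/mol. From reactant to product I write down a -23.1 kcal/mol reaction energy in electronic energy between the separate, relaxed molecules of the two sides at PBE0-D3(BJ)/def2-SVP//B3LYP-D3(BJ)/def2-SVP in the gas phase. Set against B3LYP-D3(BJ)/def2-SVP, PBE0-D3(BJ)/def2-SVP//B3LYP-D3(BJ)/def2-SVP moves the barrier, counted from the reactant at its lowest located minimum, by 0.5 kcal/mol, which counts as about the same, both in electronic energy in the gas phase.

One level remains, and I read off a barrier in electronic energy above the reactant at its lowest located minimum at M06-2X/def2-TZVP//B3LYP-D3(BJ)/def2-SVP in the gas phase that comes to 16.6 kcal/mol. The two sides of the step are separated by a -21.0 kcal/mol reaction energy in electronic energy between the separate, relaxed molecules of the two sides at M06-2X/def2-TZVP//B3LYP-D3(BJ)/def2-SVP in the gas phase. Set against B3LYP-D3(BJ)/def2-SVP, M06-2X/def2-TZVP//B3LYP-D3(BJ)/def2-SVP raises the barrier, counted from the reactant at its lowest located minimum, by 3.7 kcal/mol, both in electronic energy in the gas phase.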